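The drawing shows an acetate oxygen on one alkene carbon and a carbonyl carbon next to a peroxide link: `CC(=O)O[CH:8]=[CH2:5].C[C:1](=[O:9])[O:10][OH:4]>>CC(=O)O[C@@H:8]1[CH2:5][O:4]1.C[C:1]([OH:9])=[O:10]`. The step drawn here, read from left to right, is an epoxidation of an alkene by a peracid (the Prilezhaev reaction).

Which molecule brings the double bond? Vinyl acetate, `CC(=O)O[CH:8]=[CH2:5]`, has it between C8 and C5. C8 bears one hydrogen and the acetate oxygen, whose acetyl group stands outside the list of changing bonds. C5 is a methylene end, with two hydrogens and no other substituent.

Which molecule brings the oxygen atom? Peracetic acid, `C[C:1](=[O:9])[O:10][OH:4]`, has a methyl group on C1. C1 also carries O9 through a double bond and O10 through a single bond. O10 is joined to O4, and O4 bears H4.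

Which bonds break? Two do: O4-O10 breaks, and O4-H4 breaks. O4 thus parts from both of its partners in the peracid.

Which bonds form? Three do. C5-O4 and C8-O4 are new bonds to the transferred oxygen, and H4-O9 is a new bond on the carboxyl fragment.

Which bonds change their order? C5-C8 drops to a single bond. Within the carboxyl fragment, C1-O9 drops to a single bond, and O10-C1 rises to a double bond.

What is new in the products? The epoxide `CC(=O)O[C@@H:8]1[CH2:5][O:4]1` has a three-membered ring of C8, C5 and O4. C8 keeps its acetate oxygen and is drawn as a stereocentre. The other product is acetic acid, `C[C:1]([OH:9])=[O:10]`.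

On geometries from B3LYP-D3(BJ)/def2-SVP throughout: electronic energies in the gas phase, with barriers from the separated molecules. The barrier of this step: 11.8 kcal/mol at B3LYP-D3(BJ)/def2-SVP; 24.3 kcal/mol at ωB97M-V/def2-TZVP; the move, +12.5 kcal/mol. Among the 149 steps of its class computed alike the median move is +12.4 kcal/mol; between +10.9 kcal/mol and +13.4 kcal/mol lie eight of ten: this step lies inside that span. Add the class's median to a barrier at B3LYP-D3(BJ)/def2-SVP: in eight of ten or more of these steps the sum lay within 1.5 kcal/mol of the barrier at ωB97M-V/def2-TZVP; on a next step of the class allow for as much. Held against this step: the sum, 24.2 kcal/mol, lies 0.1 kcal/mol from the barrier at ωB97M-V/def2-TZVP, 24.3 kcal/mol: inside the allowance.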